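`CC[N+:4](=[CH2:6])[O-:3].FC(F)(F)[N:8]=[CH2:7]>>CC[N:4]1[CH2:6][N:8](C(F)(F)F)[CH2:7][O:3]1`

`CC[N+:4](=[CH2:6])[O-:3].N#CC[N:8]=[CH2:7]>>CC[N:4]1[CH2:6][N:8](CC#N)[CH2:7][O:3]1`

One class holds both reactions shown: taken from left to right as drawn, either one is a 1,3-dipolar cycloaddition of a nitrone to an imine.

The trifluoromethyl member and the cyanomethyl member share one nitrone on the left-hand side: an ethyl group and the methylene carbon C6 stand on N4, which carries the positive formal charge and a double bond to C6, and O3, bonded to N4, carries the negative one. The second molecule on that side, in each member, is an imine whose methylene carbon C7 is double-bonded to N8. The right-hand side of each reaction is one molecule with a five-membered ring, running N4, C6, N8, C7, O3 and back to N4. This ring holds two bonds absent from the left-hand side, the new bonds C6-N8 and O3-C7. C6-N4 drops to a single bond, and so does N8-C7; both formal charges are gone. The one group that is changed stands on N8, an atom whose bonds change, on both sides of the arrow: on the imine nitrogen at the left, on the ring nitrogen at the right. In the trifluoromethyl member it is a carbon bearing three fluorines. In the cyanomethyl member it is a methylene carbon bearing the cyano group, which therefore stands one carbon away from N8.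

Reactants and products keep the structures optimised at B3LYP-D3(BJ)/def2-SVP, where their harmonic frequencies are computed as well; one definition serves both members: right-hand side less left-hand side, taken between the separate, relaxed molecules of the two sides; the four reaction energies are computed at B3LYP-D3(BJ)/def2-SVP for the gas phase; lower means further towards the negative; at 1.0 kcal/mol or less apart, two reaction energies are too close to call; in the free energies the temperature is 298.15 K and each molecule is an ideal gas at 1 atm; both reactions join two molecules into one; the entropy lost with the free motion of two molecules enters only the free energy, with a plus sign.

Taken in electronic energy, the reaction energy is -27.4 kcal/mol in the trifluoromethyl member's case and -25.6 kcal/mol in the cyanomethyl member's: the trifluoromethyl member is lower in reaction energy by 1.8 kcal/mol.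

In free energy, -10.2 kcal/mol is computed as the reaction energy of the trifluoromethyl member, -8.3 kcal/mol as that of the cyanomethyl member: a difference of 1.9 kcal/mol, and the trifluoromethyl member lies lower.

Run the cyanomethyl member's reaction forwards and the trifluoromethyl member's backwards, on paper: the energy of that exchange is the cyanomethyl member's reaction energy less the trifluoromethyl member's.

The trifluoromethyl member's reaction energy shifts by +17.2 kcal/mol between electronic energy and free energy; the cyanomethyl member's shifts by +17.3 kcal/mol; with its sign, the difference is +1.8 kcal/mol before and +1.9 kcal/mol after the change, 0.1 kcal/mol apart.

The count for this class covers 30 pairs built from 44 reactions: by size, reaction energies shift by 17.4 kcal/mol in the median and differences change by 0.3 kcal/mol; eight in ten differences change by no more than 0.9 kcal/mol; for the 23 pairs that can be ranked in electronic energy, the ranking in free energy is the same in 21, reversed in none and too close to call in 2; this pair was itself counted for the class.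

Given a further pair from this class, carry the difference in electronic energy over unchanged; eight times out of ten the difference in free energy lies within 0.9 kcal/mol of that; of the 23 ranked pairs the ranking survives in 21; one reaction energy alone shifts by 17.4 kcal/mol in the median, at least double the 0.3 kcal/mol of a difference; agreement between the two settings is counted; the accuracy of the harmonic treatment is a separate matter.

This pair: a change of 0.1 kcal/mol in the difference, within the 0.9 kcal/mol that covers eight pairs in ten; and the trifluoromethyl member keeps the lower reaction energy from electronic energy to free energy.

How often such an estimate holds was counted on some computed cases of the class; for further cases it may hold less often.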